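Going from one side of `C[NH:2][C:8](=O)NC[CH:4]=[O:5]>>C[NH:2][CH:4]1CN[C:8](=O)[O:5]1` to the other, C4-N2 and C8-O5 have to form, C8-N2 has to break, and C4-O5 drops to a single bond. The steps of its class are taken from two public data sets and computed anew: those in which the same pattern of bonds between the same elements forms, breaks and changes in order. The reactant is an open-chain urea with an aldehyde at the end of one arm. C8 is the urea carbon: it carries a carbonyl oxygen, which has no label and stays in place through the step, and two nitrogens. One of these is N2, which bears a methyl group and one hydrogen. The other nitrogen also bears one hydrogen and leads through a methylene group to C4, the aldehyde carbon. C4 carries one hydrogen and is double-bonded to O5, the aldehyde oxygen. Along the chain, three atoms lie between N2 and C4: C8, the second nitrogen and the methylene carbon. Likewise, three atoms lie between O5 and C8, counted through C4. Nothing is added or lost, so the product is an isomer of the reactant, formed from one molecule with no partner. At the saddle point, C4, N2, C8 and O5 make up a ring of four atoms. The product holds a new five-membered ring of O5, C8, the second nitrogen, the methylene carbon and C4, which makes it a cyclic carbamate. C8 now bears O5, its carbonyl oxygen and the ring nitrogen. C4 bears O5, N2, its hydrogen and the methylene carbon, and N2, with its methyl group and hydrogen, stands outside the ring. On geometries from B3LYP-D3(BJ)/def2-SVP throughout: electronic energies in the gas phase, with barriers from the minimum at the reactant end of the path. -1.5 kcal/mol: by so much this step's barrier moves from M06-2X/def2-TZVP, 40.8 kcal/mol, to ωB97M-V/def2-TZVP, 39.3 kcal/mol. Of its class 96 steps are computed alike: for them that move has a median of -0.6 kcal/mol, and eight of ten lie between -2.4 kcal/mol and +0.5 kcal/mol: this step lies inside that span. In eight of ten or more of these steps the class's median, added to the barrier at M06-2X/def2-TZVP, gave the barrier at ωB97M-V/def2-TZVP to within 1.8 kcal/mol: on a next step of the class computed alike allow for that much. For this step too the sum came within the allowance: 40.2 kcal/mol, 0.9 kcal/mol from its barrier at ωB97M-V/def2-TZVP; without the median added the miss is 1.5 kcal/mol; this step is itself among the 96 steps counted.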